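Look at what sits on the reacting atoms in `CC[C:8]#[C:9]CC.Cl[B:5](Cl)[Cl:4]>>CC/[C:8](=[C:9](\CC)[Cl:4])[B:5](Cl)Cl`. On the left you have an alkyne: C8 and C9 are joined by the triple bond, and each of them carries one ethyl group. The two ends of that alkyne carry the same group, and you tell them apart by their labels alone. Its partner is boron trichloride, where B5 bears three chlorines, one of them labelled Cl4.

The step drawn here, read from left to right, is a haloboration of an alkyne, boron and the halogen adding to one side over four centres.

Which bond is lost, then? B5-Cl4 breaks. What takes its place? At one end of the alkyne C8-B5 forms, so C8 now bears boron, with that boron's two remaining chlorines, beside its ethyl group. At the other end C9-Cl4 forms, so C9 now bears a chlorine beside its ethyl group. And what do you see between the two carbons? C8-C9 is drawn triple on the left and double on the right.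

Barriers from the separated molecules, in electronic energy, in the gas phase, on geometries optimised at B3LYP-D3(BJ)/def2-SVP. This step's barrier reads 4.7 kcal/mol at B3LYP-D3(BJ)/def2-SVP and 8.8 kcal/mol at B3LYP-D3(BJ)/def2-TZVP, a move by +4.1 kcal/mol. Of its class 87 steps are computed alike: for them that move has a median of +4.1 kcal/mol, and eight of ten lie between +2.8 kcal/mol and +5.2 kcal/mol: this step lies inside that span. Take the barrier at B3LYP-D3(BJ)/def2-SVP of a next step computed alike and add the median of its class; the barrier at B3LYP-D3(BJ)/def2-TZVP should lie within 1.3 kcal/mol of that: in the class itself that held for eight of ten or more of the steps. By themselves this step's two barriers differ by 4.1 kcal/mol; counting the median in, the sum is 8.8 kcal/mol, the distance 0.0 kcal/mol: within the allowance. This step is itself among the 87 steps counted.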